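Which bonds change when this ring gives off dihydrogen, and how high is the barrier for it?

Start with the step as drawn: `COC(=O)c1ccc([C@@H:1]2[CH:6]=[CH:8][CH2:11][CH:5]=[CH:10]2)cc1>>COC(=O)c1ccc(-[c:1]2[cH:6][cH:8][cH:11][cH:5][cH:10]2)cc1.[H][H]`. As drawn, from left to right, this step is a loss of dihydrogen from a cyclohexa-1,4-diene to an arene.

Look at the two ring carbons that give up hydrogen. C1 carries one hydrogen, H1, and its remaining bonds go to C6, to C10 and to a benzene ring. That benzene ring bears a methyl ester group at the position para to C1, and the ester group stands on that ring, away from the reacting atoms. Across the six-membered ring from C1 stands C11, a methylene carbon with two hydrogens and nothing else beyond its ring bonds. H11 is the hydrogen that leaves C11, and the other stays. Two arms join these carbons: C1, C6, C8, C11 on one side and C1, C10, C5, C11 on the other. Each arm holds one double bond, C6-C8 and C5-C10, and C6, C8, C5 and C10 each bear one hydrogen.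

Two bonds break, H1-C1 and C11-H11, and one new bond forms, H1-H11, which gives the dihydrogen `[H][H]`. The ring keeps all six of its carbons. C1-C6, C1-C10, C8-C11 and C11-C5 are single bonds in the reactant and gain double-bond character. C6-C8 and C5-C10 start as double bonds and end as bonds of a new benzene ring in `COC(=O)c1ccc(-[c:1]2[cH:6][cH:8][cH:11][cH:5][cH:10]2)cc1`. C1 now carries the ring with the ester group as its one substituent, and C11 carries one hydrogen.

Gas phase, electronic energies, barriers from the reactant at its lowest located minimum; the geometries come from B3LYP-D3(BJ)/def2-SVP. 47.1 kcal/mol at B3LYP/def2-SVP, 45.2 kcal/mol at B3LYP-D3(BJ)/def2-SVP: this step's barrier moves by -1.9 kcal/mol between the two. Over 73 steps of the class, computed alike, that change has a median of -2.3 kcal/mol; its middle eight tenths run from -2.5 kcal/mol to -1.8 kcal/mol: this step lies inside that span. For a next step of this class computed alike: add the class's median to the barrier at B3LYP/def2-SVP and allow for 0.5 kcal/mol: in eight of ten or more of these steps the sum lay that near the barrier at B3LYP-D3(BJ)/def2-SVP. For this step the sum is 44.8 kcal/mol and the barrier at B3LYP-D3(BJ)/def2-SVP 45.2 kcal/mol: 0.4 kcal/mol apart, within the allowance; taken as it is, the barrier at B3LYP/def2-SVP misses that at B3LYP-D3(BJ)/def2-SVP by 1.9 kcal/mol; this step is one of the 73 steps counted.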